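Question: in the step `O=[N+]([O-])[C:5](CCC/[CH:3]=[CH:6]/[CH:2]=[CH2:9])=[CH2:1]>>O=[N+]([O-])[C@@:5]12CCC[C@@H:3]1[CH:6]=[CH:2][CH2:9][CH2:1]2`, which bonds change and how high is the barrier?

C5 carries the nitro group and is doubly bonded to C1, a methylene end. C5 also carries a chain of three methylene groups, and that chain ends at C3. C3 is doubly bonded to C6, C6 is singly bonded to C2, and C2 is doubly bonded to C9, a second methylene end. The molecule therefore holds a conjugated diene running from C3 to C9 and an alkene made of C5 and C1, and the tether of three methylene groups links the two. The nitro group stands on the alkene carbon that bears the tether.

The ends of the diene are C3 and C9, and the alkene offers C5 and C1, so this is an intramolecular Diels-Alder reaction. C3 and C5 are already linked through the tether, so a bond between them closes a five-membered ring. C9 and C1 are the remaining pair, and a bond between them closes a six-membered ring. Two bonds form in the same step: C3-C5 and C9-C1. C1-C5 drops to a single bond, C6-C3 drops to a single bond and C9-C2 drops to a single bond, while C2-C6 rises to a double bond.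

The six-membered ring of the product runs through C5, C3, C6, C2, C9 and C1, and its one double bond is C2-C6. The five-membered ring shares C3-C5 with it. C5 is now a ring-fusion carbon bearing the nitro group, and C3 is the other fusion carbon and keeps its hydrogen. The nitro group is drawn unchanged on both sides. The transition state in the calculation has the cis shape.

How high is the barrier to this closure? Energies are electronic, at B3LYP-D3(BJ)/def2-SVP; the barrier is counted from the minimum at the reactant end of the path; each number in a solvent rests on single points at the gas-phase geometries and is set against the gas phase; 0.5 kcal/mol or less counts as about the same. For this closure the calculation gives a barrier of 14.0 kcal/mol in the gas phase. The conductor-like model lowers the barrier by 0.6 kcal/mol in acetonitrile and lowers it by 0.2 kcal/mol in toluene: the second counts as about the same as in the gas phase. SMD lowers the barrier by 0.5 kcal/mol in acetonitrile and lowers it by 0.3 kcal/mol in toluene: both count as about the same as in the gas phase. The conductor-like model and SMD lie within 0.5 kcal/mol of each other in the barrier, for each solvent. The charges are IAO charges. The labelled atoms are the carbons C1, C2, C3, C5, C6 and C9 of the alkene and the diene as drawn, where C9-C1 and C3-C5 form, C1-C5, C6-C3 and C9-C2 drop to single bonds and C2-C6 rises to a double bond. At the transition state the labelled atoms bear 0.12 e less charge, signs aside, than at the reactant end of the path. Of every 100 steps computed alike whose labelled atoms bear over 0.10 e less charge, signs aside, at the transition state, acetonitrile in the conductor-like model lowers the barrier in 31, leaves it about the same in 36 and raises it in 33: this step is one of the 31 with the lower barrier; in SMD acetonitrile leaves this step's barrier about the same.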